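`C[C:8](=[O:3])[C@H:1](c1ccoc1)[SiH:9](C)C>>C/[C:8]([O:3][SiH:9](C)C)=[CH:1]/c1ccoc1`

`COC(OC)[C@@H:1]([C:8](C)=[O:3])[SiH:9](C)C>>COC(OC)/[CH:1]=[C:8](/C)[O:3][SiH:9](C)C`

One class holds both reactions shown: taken from left to right as drawn, either one is a 1,3-shift of a silyl group from carbon to oxygen.

Both reactions share one core: a methyl ketone with its carbonyl carbon C8 double-bonded to O3 and joined to C1, and a dimethylsilyl group whose silicon Si9 carries one hydrogen and two methyl groups. On the left-hand side of the 3-furyl member and of the dimethoxymethyl member, Si9 is bonded to C1, and O3 is bonded to C8 alone. On the right-hand side, Si9 is bonded to O3, which links it to C8. For both members the new bond is Si9-O3, and Si9-C1 breaks. In the drawing C1-C8 rises to a double bond and C8-O3 drops to a single bond. The one group changed is the one on C1. In the 3-furyl member it is a furan ring of five atoms, one of them oxygen. That ring is bonded to C1 through a carbon with no bond to the ring oxygen. In the dimethoxymethyl member it is a single carbon carrying two methoxy groups and one hydrogen, bonded to C1. On the left-hand side this group stands directly on C1, the atom that holds Si9. On the right-hand side it stands on C1 as well, one end of the new double bond.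

The four numbers rest on the structures optimised at B3LYP-D3(BJ)/def2-SVP; both reaction energies are defined alike: the difference between the reactant and the product, each at its lowest located minimum, with the left-hand side subtracted; the reaction energies compared are electronic ones, for the gas phase; two reaction energies within 1.0 kcal/mol of each other are too close to call; otherwise the more negative one is named as the lower.

The 3-furyl member's reaction energy at B3LYP/def2-SVP amounts to -13.4 kcal/mol, the dimethoxymethyl member's to -7.5 kcal/mol: the 3-furyl member is lower in reaction energy by 5.9 kcal/mol.

The reaction energies at B3LYP-D3(BJ)/def2-SVP are -11.3 kcal/mol (the 3-furyl member) and -6.8 kcal/mol (the dimethoxymethyl member); the two differ by 4.5 kcal/mol, with the 3-furyl member the lower.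

The difference, the dimethoxymethyl member's reaction energy less the 3-furyl member's, is itself a reaction energy: that of a formal exchange, the dimethoxymethyl member's reaction run forwards and the 3-furyl member's run backwards.

Putting B3LYP-D3(BJ)/def2-SVP in place of B3LYP/def2-SVP shifts the 3-furyl member's reaction energy by +2.1 kcal/mol and the dimethoxymethyl member's by +0.7 kcal/mol; the difference reads +5.9 kcal/mol at B3LYP/def2-SVP and +4.5 kcal/mol at B3LYP-D3(BJ)/def2-SVP and so changes by 1.4 kcal/mol.

In this class, where 196 pairs of 185 reactions are counted, a pair's difference changes by a median of 0.6 kcal/mol, against 1.4 kcal/mol for a reaction energy alone, both as sizes; in eight pairs out of ten the change is 1.4 kcal/mol or less; for the 156 pairs that can be ranked at B3LYP/def2-SVP, the ranking at B3LYP-D3(BJ)/def2-SVP is the same in 135, reversed in none and too close to call in 21; this pair is one of the pairs counted for the class.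

If a further pair from the class is to be judged, carry the difference at B3LYP/def2-SVP over unchanged; eight times out of ten the difference at B3LYP-D3(BJ)/def2-SVP lies within 1.4 kcal/mol of that; the ranking is kept in 135 of 156 ranked pairs; a difference changes by 0.6 kcal/mol in the median, a reaction energy on its own shifts by 1.4 kcal/mol: at least twice as much; the 1.4 kcal/mol reflects how the differences scatter, not how accurate either level is.

Held against that rule, this pair's difference changes by 1.4 kcal/mol, within the rule's 1.4 kcal/mol; and the 3-furyl member keeps the lower reaction energy from B3LYP/def2-SVP to B3LYP-D3(BJ)/def2-SVP.

How often such an estimate holds was counted on some computed cases of the class; for further cases it may hold less often.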